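Two bonds to silicon define this step, `CO[C:7]1=[CH:2][CH:1]=[CH:6][C@H:5]1[SiH3:3]>>CO[C:7]1=[CH:5][C@H:6]([SiH3:3])[CH:1]=[CH:2]1`: Si3-C6 has to be made and Si3-C5 has to be broken. Reactant and product are both five-membered carbocycles with two ring double bonds, a methoxy group on C7 and a silyl group on the one saturated ring atom. Going round the ring of the reactant, the atoms run C5, C7, C2, C1, C6 and back to C5, so C5 has two ring neighbours, C7 and C6. In the reactant, C5 carries the silyl group and one hydrogen, while C6 carries one hydrogen and is doubly bonded to C1. In the product, C6 carries the silyl group and one hydrogen, while C5 carries one hydrogen and is doubly bonded to C7. The silyl group thus passes from one ring atom to its neighbour, and no hydrogen changes its place.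

The two ring double bonds are redrawn in the same step. C2-C7 drops to a single bond and C5-C7 rises to a double bond, so C7 stays doubly bonded and changes its partner from C2 to C5. C6-C1 drops to a single bond and C1-C2 rises to a double bond, so C1 changes its partner from C6 to C2. The methoxy group stays on C7, and its oxygen takes part in none of the bonds that change. In the reactant the saturated ring atom is bonded directly to C7; in the product C5 stands between C7 and the saturated ring atom. Each structure as drawn has one stereocentre, at C5 in the reactant and at C6 in the product. All six bond changes belong to one step, and the question left is how high its barrier is.

Each number in a solvent rests on single points at the gas-phase geometries, in electronic energy at B3LYP-D3(BJ)/def2-SVP, and is set against the gas phase; the barrier is counted from the minimum at the reactant end of the path; up to 0.5 kcal/mol counts as about the same. The calculation gives the passage of Si3 from C5 to C6 a barrier of 17.0 kcal/mol in the gas phase. In acetonitrile the conductor-like model lowers the barrier by 0.4 kcal/mol and SMD lowers it by 0.3 kcal/mol: both count as about the same as in the gas phase. In toluene the conductor-like model lowers the barrier by 0.2 kcal/mol and SMD lowers it by 0.1 kcal/mol: both count as about the same as in the gas phase. In the conductor-like model the barrier comes out about the same in acetonitrile and in toluene: 0.2 kcal/mol apart. Charges are IAO charges. The labelled atoms are the ring carbons C1, C2, C5, C6 and C7 and the silicon Si3 of the silyl group; at them Si3-C6 forms, Si3-C5 breaks, C5-C7 rises to a double bond, C1-C2 rises to a double bond, C6-C1 drops to a single bond and C2-C7 drops to a single bond. Signs aside, the labelled atoms bear about as much charge at the transition state as at the reactant end of the path. Of every 100 steps computed alike whose labelled atoms bear about as much charge, signs aside, at the transition state, acetonitrile in the conductor-like model lowers the barrier in 51, leaves it about the same in 33 and raises it in 16: this step is one of the 33 with about the same barrier; in SMD acetonitrile leaves this step's barrier about the same.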